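`C[C:4]([CH:1]=[CH2:2])=[CH2:7].N#C[C:3](C#N)=[CH2:8]`

Question: how high is the barrier of this step, and how far does the number differ from level to level on the same structures?

At the saddle point the ring of reacting atoms has six members, C1, C2, C3, C8, C7 and C4, in the reaction `C[C:4]([CH:1]=[CH2:2])=[CH2:7].N#C[C:3](C#N)=[CH2:8]>>C[C:4]1=[CH:1][CH2:2][C:3](C#N)(C#N)[CH2:8][CH2:7]1`. As drawn, from left to right, this step is a Diels-Alder reaction.

The structures show what has to change. In `[CH2:2]=[CH:1][C:4](=[CH2:7])C`, C2 and C7 are the two methylene ends, and C4 carries the methyl group. In `[CH2:8]=[C:3](C#N)C#N`, C8 is the methylene end, and C3 carries both cyano groups. Two bonds form, C2-C3 and C7-C8. C2-C1, C4-C7 and C3-C8 each drop to a single bond, and C1-C4 rises to a double bond. The drawing gives these bonds and leaves the energies open.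

The saddle point and the minima on both sides were optimised at B3LYP-D3(BJ)/def2-SVP in gas phase, and every other level here is a single point on those geometries. How high is the barrier at the geometry's own level? How much energy lies between the two sides? What do both numbers become at the other levels, and which way does each shift go?

Unless something else is named, barriers are counted from the separated molecules and given in electronic energy, in the gas phase, at B3LYP-D3(BJ)/def2-SVP. On that footing the step faces a 5.7 kcal/mol barrier at B3LYP-D3(BJ)/def2-SVP in the gas phase, in electronic energy, above the separated molecules. The calculation assigns the whole step a reaction energy of -46.0 kcal/mol at B3LYP-D3(BJ)/def2-SVP in the gas phase, in electronic energy, between the separate, relaxed molecules of the two sides.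

The first single point keeps the basis set of the geometry's own level. The step there faces a 14.3 kcal/mol barrier at B3LYP/def2-SVP//B3LYP-D3(BJ)/def2-SVP in the gas phase, in electronic energy, above the separated molecules. For the whole step there is a reaction energy of -37.9 kcal/mol at B3LYP/def2-SVP//B3LYP-D3(BJ)/def2-SVP in the gas phase, in electronic energy, between the separate, relaxed molecules of the two sides. Set against the starting level, going from B3LYP-D3(BJ)/def2-SVP to B3LYP/def2-SVP//B3LYP-D3(BJ)/def2-SVP, in electronic energy in the gas phase, raises the barrier, counted from the separated molecules, by 8.6 kcal/mol.

The second single point keeps the name of the geometry's own level and changes the basis set. Here the computed step faces an 8.5 kcal/mol barrier at B3LYP-D3(BJ)/def2-TZVP//B3LYP-D3(BJ)/def2-SVP in the gas phase, in electronic energy, above the separated molecules. The whole step comes to a reaction energy of -39.5 kcal/mol at B3LYP-D3(BJ)/def2-TZVP//B3LYP-D3(BJ)/def2-SVP in the gas phase, in electronic energy, between the separate, relaxed molecules of the two sides. Set against the same starting level, going from B3LYP-D3(BJ)/def2-SVP to B3LYP-D3(BJ)/def2-TZVP//B3LYP-D3(BJ)/def2-SVP, in electronic energy in the gas phase, raises the barrier, counted from the separated molecules, by 2.8 kcal/mol. Outside that comparison, ωB97M-V/def2-TZVP, which benchmarks usually find more accurate, gives this step a barrier of 12.7 kcal/mol and a reaction energy of -48.8 kcal/mol on the same geometries.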